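The forecaster could see the two drawn structures, the list of bonds that change, the level of theory and the medium; it could see no energy, no distance and no bond order from the calculation. The reactant is `[H]/N=[C:5]([CH:2]=C)/[C:3](N)=[C:9](/N)O` and the product is `C=[CH:2][C:9](N)(O)[C:3](N)=[C:5]=N`. In the reactant the vinyl carbon C2 is bonded to the imine carbon C5, C5 is bonded to C3, and C3 is joined by a double bond to C9, which bears an amino group and a hydroxyl group. In the product C2 is bonded to C9. Between the two pictures C9-C2 forms and C5-C2 breaks. As drawn, C9-C3 drops to a single bond and C3-C5 rises to a double bond. The reacting atoms C2, C5, C3 and C9 make up a ring of four atoms at the transition state.

The forecaster reasoned that the vinyl group shifts over three carbon atoms while it keeps its attachment through C2. It pictured a transition state in which C2 would bridge C5 and C9. The forecaster argued that one carbon atom would overlap poorly with both ends of the three-carbon unit, so the shift should be costly. It thought that the amino and hydroxyl groups on C9 and the amino group on C3 would support partial positive character at C9 and would ease the cost somewhat, though it was probably mistaken to expect that support from the amino group on C3, which sits on the middle carbon of the unit and cannot share the charge by resonance. The forecaster judged that the product would give up conjugation, and it expected the product to lie above the reactant. From this it expected a transition state of central character, with both partial bonds stretched and the forming bond the longer of the two.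

The geometry of the saddle point comes next. The calculation gives C9-C2 at 1.89 Å and C5-C2 at 1.82 Å at the transition state. For what follows on bonding, the bond orders are of Wiberg's kind, in the IAO basis and the charges are IAO charges, at B3LYP-D3(BJ)/def2-SVP on the data set's geometries. The two bonds to the migrating carbon show a C9-C2 bond order of 0.52 at the transition state and a C5-C2 bond order of 0.56. On how far each has changed: C9-C2 has made 54% of its change in bond order, and C5-C2 has made 46% of its change in bond order. The two bonds of the three-carbon unit show a C3-C5 bond order of 1.44 and a C9-C3 bond order of 1.04. The calculation also gives a synchronicity of 0.93 at the transition state. The charges at the bridge are C2 with a charge of -0.21 e at the transition state, C5 with a charge of 0.13 e and C9 with a charge of 0.36 e.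

The question of height remains. On the convention: energies are given in electronic energy at B3LYP-D3/TZVP in the gas phase, unless something else is named, and a barrier is counted from the reactant as the data set optimised it on its own. The saddle point and the energies, at B3LYP-D3/TZVP, come from the RGD1 data set, which assigned the saddle point to this reaction with a trained classifier and reports no path followed from it at a DFT level; ours, on the data set's geometries, are the bond orders and charges, at B3LYP-D3(BJ)/def2-SVP. The calculation gives a barrier in electronic energy at B3LYP-D3/TZVP in the gas phase (above the reactant as the data set optimised it on its own) that comes to 73.0 kcal/mol. Between the two sides it gives a reaction energy of 21.3 kcal/mol in electronic energy at B3LYP-D3/TZVP in the gas phase (between the molecules of the two sides, each as the data set optimised it on its own). For the back reaction it gives a 51.7 kcal/mol reverse barrier in electronic energy at B3LYP-D3/TZVP in the gas phase (above the product as the data set optimised it on its own).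

The verdicts are taken item by item. On the character of the saddle point: the blind forecast that the transition state would be central holds: this is a central transition state. On the forming bond: the blind forecast of 2.20 Å for C9-C2 at the transition state is 0.31 Å longer than the calculated value. On the breaking bond: the forecast of 2.10 Å for C5-C2 is 0.28 Å longer than the calculated value. On the barrier: the blind forecast of 44.0 kcal/mol for the barrier in electronic energy at B3LYP-D3/TZVP in the gas phase (above the reactant as the data set optimised it on its own) lies 29.0 kcal/mol under the calculated value.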